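`CCC[C:6]#[N+:9][S-:8].c1cc([CH:2]=[CH2:1])co1`

Two bonds have to be made, C6-C1 and S8-C2, in `CCC[C:6]#[N+:9][S-:8].c1cc([CH:2]=[CH2:1])co1>>CCC[C:6]1=[N:9][S:8][C@@H:2](c2ccoc2)[CH2:1]1`. S8 bonds to C2, the carbon that carries the furan ring, and C6 bonds to C1, the methylene end. Nothing is broken outright: C1-C2 drops to a single bond, and C6-N9 goes from a triple to a double bond. The product has a five-membered ring that carries the propyl chain and the furan ring as side groups.

As drawn, from left to right, this step is a 1,3-dipolar cycloaddition of a nitrile sulfide to an alkene.

As a synthetic chemist, I want to know how high the climb to the saddle point is. But one saddle point can be quoted as several numbers, all correct. Which number am I reading when somebody says "the barrier"? How far does it move with each kind of energy?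

Start with the plain convention: barriers are counted from the separated molecules; unless something else is named they are given in electronic energy, in the gas phase, at ωB97M-V/def2-TZVP//B3LYP-D3(BJ)/def2-SVP. On that footing, the calculation finds a barrier of 9.5 kcal/mol in electronic energy above the separated molecules at ωB97M-V/def2-TZVP//B3LYP-D3(BJ)/def2-SVP in the gas phase.

Does the zero-point term move this number? With that term included, the saddle point stands at a barrier of 10.2 kcal/mol in electronic energy with zero-point energy above the separated molecules at ωB97M-V/def2-TZVP//B3LYP-D3(BJ)/def2-SVP in the gas phase. Enthalpy is the next kind of energy, and for it the calculation has a barrier of 9.9 kcal/mol in enthalpy above the separated molecules at ωB97M-V/def2-TZVP//B3LYP-D3(BJ)/def2-SVP in the gas phase.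

What happens with free energy, the kind a chemist plans with? The harmonic treatment shows a barrier of 22.2 kcal/mol in free energy (harmonic, 1 atm) above the separated molecules at ωB97M-V/def2-TZVP//B3LYP-D3(BJ)/def2-SVP in the gas phase. Seen at the level used for the geometry, going from electronic energy to free energy (harmonic, 1 atm) at B3LYP-D3(BJ)/def2-SVP in the gas phase raises the barrier, counted from the separated molecules, by 12.7 kcal/mol. Treating the low modes after Grimme brings a barrier of 23.6 kcal/mol in free energy (low modes after Grimme, 1 atm) above the separated molecules at ωB97M-V/def2-TZVP//B3LYP-D3(BJ)/def2-SVP in the gas phase.

One choice remains. A standard state is the reference amount at which each species is taken to be present, a fixed pressure for a gas and a fixed concentration for dissolved molecules. On the concentration scale, the harmonic treatment shows a barrier of 20.3 kcal/mol in free energy (harmonic, 1 M) above the separated molecules at ωB97M-V/def2-TZVP//B3LYP-D3(BJ)/def2-SVP in the gas phase. With the low modes after Grimme on that same scale, the step has a barrier of 21.7 kcal/mol in free energy (low modes after Grimme, 1 M) above the separated molecules at ωB97M-V/def2-TZVP//B3LYP-D3(BJ)/def2-SVP in the gas phase.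

Where does the step lead once the ring has closed? The path shows a reaction energy in electronic energy between the minima at the two ends of the path at B3LYP-D3(BJ)/def2-SVP in the gas phase that comes to -30.5 kcal/mol. It also shows a reaction energy in electronic energy between the minima at the two ends of the path at ωB97M-V/def2-TZVP//B3LYP-D3(BJ)/def2-SVP in the gas phase that comes to -39.1 kcal/mol.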